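`[CH:6]#[N+:8][O-:2].CC[C:9](C)=[S:3]>>CC[C@@:9]1(C)[O:2][N:8]=[CH:6][S:3]1`

`Br[C:6]#[N+:8][O-:2].CC[C:9](C)=[S:3]>>CC[C@:9]1(C)[O:2][N:8]=[C:6](Br)[S:3]1`

The two reactions drawn here belong to one class: read from left to right, each is a 1,3-dipolar cycloaddition of a nitrile oxide to a thiocarbonyl group.

What stays the same in the hydrogen member and the bromo member is the thiocarbonyl compound, in which C9 carries a methyl group and an ethyl group and is doubly bonded to S3, and the reacting chain of the nitrile oxide, C6, N8 and O2, with a formal positive charge on N8 and a formal negative charge on O2. In both reactions two bonds form: C6-S3 and O2-C9. S3-C9 drops to a single bond, and C6-N8, triple in the nitrile oxide, is a double bond in the product. The one group that is changed stands on C6: a hydrogen atom in the hydrogen member, a bromine atom in the bromo member. It sits directly on an atom that gains a bond. Each product is a five-membered ring of C9, O2, N8, C6 and S3, with the methyl and ethyl groups on C9 and the changed group on C6.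

A barrier means, for both members, the height above the separated molecules; the energies at both levels rest on the geometries optimised at B3LYP-D3(BJ)/def2-SVP; the kind of energy and the medium stay the same throughout: electronic energy, in the gas phase; gaps of 1.0 kcal/mol or less are left uncalled.

The hydrogen member comes to a barrier of 7.5 kcal/mol at M06-2X/def2-TZVP, the bromo member to one of 5.7 kcal/mol; the bromo member's is the lower by 1.8 kcal/mol.

For the hydrogen member the barrier at ωB97M-V/def2-TZVP is 5.7 kcal/mol, for the bromo member it is 3.3 kcal/mol: the two lie 2.4 kcal/mol apart, and the bromo member has the lower barrier.

The barriers move by -1.8 kcal/mol for the hydrogen member and by -2.4 kcal/mol for the bromo member between M06-2X/def2-TZVP and ωB97M-V/def2-TZVP; the gap between the two, counted as the bromo member's barrier less the hydrogen member's, changes from -1.8 kcal/mol to -2.4 kcal/mol, by 0.6 kcal/mol.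

Among 50 counted pairs that 46 reactions of the class form, 2.2 kcal/mol is the median size of a barrier's move and 0.3 kcal/mol that of a gap's; eight of ten gaps move by 0.7 kcal/mol or less; the order that is called at M06-2X/def2-TZVP, in 31 pairs, stands at ωB97M-V/def2-TZVP in 31, is turned round in none and is too close to call in none; the count holds this pair too.

Where a further pair of the class comes in, the gap at ωB97M-V/def2-TZVP is usually found within 0.7 kcal/mol of the gap at M06-2X/def2-TZVP; the barriers themselves move at least twice as far: 2.2 kcal/mol in the median against 0.3 kcal/mol; what is counted is how the change of level carries through a pair, not the error of either level.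

This pair's gap moves by 0.6 kcal/mol, within the 0.7 kcal/mol that eight of ten keep; the order of the two holds, with the bromo member the lower at M06-2X/def2-TZVP as at ωB97M-V/def2-TZVP.

How often such an estimate holds was counted on some computed cases of the class; for further cases it may hold less often.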